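In `[CH2:5]=[O+:8][O-:7].CC(=O)O[C:9]1=[CH:2]CCC1>>CC(=O)O[C@@:9]12CCC[C@@H:2]1[CH2:5][O:8][O:7]2`, the ring carbon C9 carries an acetate group through its oxygen, its neighbour C2 carries one hydrogen, and C5 of the other molecule is a methylene end.

The step drawn here, read from left to right, is a 1,3-dipolar cycloaddition of a carbonyl oxide to an alkene.

The ring that holds the reacting double bond sits under the dipole's middle atom, and the group on that ring's reacting carbon points away from that atom.

On the left stand two separate molecules. The carbonyl oxide is a chain of three heavy atoms: C5 is double-bonded to O8, which bears the positive formal charge, and O7 at the far end is bonded to O8 alone and bears the negative formal charge. The alkene is a cyclopentene enol acetate, with C2 and C9 as the two carbons of its double bond. On the right stands one molecule, a bicyclic peroxide with no formal charges. C5-C2 forms, joining the methylene carbon to the ring, and O7-C9 forms, joining the terminal oxygen to the acetate-bearing carbon. No bond breaks as drawn: C5-O8 drops to a single bond, and C2-C9 drops to a single bond. In the product, C9 is bonded to the acetate oxygen, O7, C2 and a ring methylene, while C2 keeps its hydrogen and is bonded to C5, C9 and a ring methylene. Both carbons are drawn as defined stereocentres. The new peroxide ring shares its carbon-carbon edge with the old carbocycle.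

One set of geometries, optimised at B3LYP-D3(BJ)/def2-SVP, serves both levels; reaction energies are differences between the separate, relaxed molecules of the two sides; the comparison is of electronic energies in the gas phase.

From B3LYP-D3(BJ)/def2-SVP to B3LYP-D3(BJ)/def2-TZVP this step's reaction energy goes from -75.0 kcal/mol to -68.1 kcal/mol; the shift is +6.9 kcal/mol.

For this class (241 counted steps), the median shift is +7.1 kcal/mol, with eight of ten between +6.5 kcal/mol and +8.1 kcal/mol; this step is not among those counted; it lies inside that span.

For a further step in this class, its reaction energy at B3LYP-D3(BJ)/def2-SVP plus 7.1 kcal/mol stands for the one at B3LYP-D3(BJ)/def2-TZVP, usually to within 1.0 kcal/mol (how far the span above reaches from its median); it is the shift's spread that the margin measures: how near either level comes to the true value is another matter.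

This step by the rule: -75.0 kcal/mol plus 7.1 kcal/mol comes to -67.9 kcal/mol, against -68.1 kcal/mol at B3LYP-D3(BJ)/def2-TZVP; the difference, 0.2 kcal/mol, is inside the margin.

How often such an estimate holds was counted on some computed cases of the class; for further cases it may hold less often.

For steps of this kind the more reliable ωB97M-V/def2-TZVP puts the reaction energy about 11 kcal/mol lower than B3LYP-D3(BJ)/def2-TZVP does, which would make it about -79 kcal/mol for this step.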